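The question: how high is the barrier of this step at each of four levels of theory, and how far does each value stand from the one at the level of the geometry?

In the drawn step `CC(=O)/[CH:8]=[N+:1](\C)[CH2-:9].CC(=O)N[CH:2]=[CH2:5]>>CC(=O)N[C@@H:2]1[CH2:9][N:1](C)[C@@H:8](C(C)=O)[CH2:5]1`, C8 carries an acetyl group and is double-bonded to N1. N1 carries a methyl group and the formal positive charge, and it is also bonded to C9, a methylene end with the formal negative charge. In the alkene, C2 carries the acetamido group through its nitrogen, and C5 is a methylene end. Two bonds form, C8-C5 and C9-C2, and the C5-C2 and C8-N1 double bonds drop to single bonds. The product has a five-membered ring of C2, C9, N1, C8 and C5 and carries no formal charge. C2 keeps the acetamido group, C8 keeps the acetyl group and N1 keeps the methyl group.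

As drawn, from left to right, this step is a 1,3-dipolar cycloaddition of an azomethine ylide to an alkene.

The saddle point, which has the exo shape with the acetyl carbonyl group on C8 s-cis to the C8-N1 bond, and the minima on both sides were optimised at B3LYP-D3(BJ)/def2-SVP. Every other level is a single point on those geometries. How high is the saddle point at the level of its own optimisation? What do the single points give? The setting, unless another is named: electronic energy, B3LYP-D3(BJ)/def2-SVP, the gas phase, with a barrier measured from the separated molecules.

The optimised saddle point carries a barrier of 2.3 kcal/mol above the separated molecules, in electronic energy at B3LYP-D3(BJ)/def2-SVP in the gas phase. The first single point yields a barrier of 10.4 kcal/mol above the separated molecules, in electronic energy at B3LYP/6-31G(d)//B3LYP-D3(BJ)/def2-SVP in the gas phase. A second single point yields a barrier of 3.0 kcal/mol above the separated molecules, in electronic energy at PBE0-D3(BJ)/def2-TZVP//B3LYP-D3(BJ)/def2-SVP in the gas phase. A third yields a barrier of 4.9 kcal/mol above the separated molecules, in electronic energy at ωB97X-D/6-311+G(d,p)//B3LYP-D3(BJ)/def2-SVP in the gas phase.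

Now the two ends of the step, the ring product against the starting molecules. The optimised minima have a reaction energy that comes to -49.4 kcal/mol between the separate, relaxed molecules of the two sides, in electronic energy at B3LYP-D3(BJ)/def2-SVP in the gas phase. The first single point gives a reaction energy that comes to -44.0 kcal/mol between the separate, relaxed molecules of the two sides, in electronic energy at B3LYP/6-31G(d)//B3LYP-D3(BJ)/def2-SVP in the gas phase. The second gives a reaction energy that comes to -54.8 kcal/mol between the separate, relaxed molecules of the two sides, in electronic energy at PBE0-D3(BJ)/def2-TZVP//B3LYP-D3(BJ)/def2-SVP in the gas phase. The third gives a reaction energy that comes to -58.1 kcal/mol between the separate, relaxed molecules of the two sides, in electronic energy at ωB97X-D/6-311+G(d,p)//B3LYP-D3(BJ)/def2-SVP in the gas phase.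

How far does each barrier stand from the value of the optimised saddle point? Take the single points in the same order. For the first, in electronic energy in the gas phase, the change from B3LYP-D3(BJ)/def2-SVP to B3LYP/6-31G(d)//B3LYP-D3(BJ)/def2-SVP raises the barrier, counted from the separated molecules, by 8.1 kcal/mol. For the second, in electronic energy in the gas phase, the change from B3LYP-D3(BJ)/def2-SVP to PBE0-D3(BJ)/def2-TZVP//B3LYP-D3(BJ)/def2-SVP moves the barrier, counted from the separated molecules, by 0.7 kcal/mol: the two values count as about the same. For the third, in electronic energy in the gas phase, the change from B3LYP-D3(BJ)/def2-SVP to ωB97X-D/6-311+G(d,p)//B3LYP-D3(BJ)/def2-SVP raises the barrier, counted from the separated molecules, by 2.6 kcal/mol.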